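`C[Si](C)(C)C/C=[C:2]1/[CH2:8][C:6](=O)[O:1]1`

Bonds to keep track of here: C8-C2 and C6-O1 break, and both sit in the ring of `C[Si](C)(C)C/C=[C:2]1/[CH2:8][C:6](=O)[O:1]1>>C[Si](C)(C)CC=[C:2]=[O:1].O=[C:6]=[CH2:8]`. The step drawn here, read from left to right, is a [2+2] cycloreversion of a 4-alkylidene beta-lactone to two ketenes.

Start with the reactant, a single molecule built on a four-membered ring of C2, C8, C6 and O1. Going round it, C2 is bonded to C8 and O1, and C6 is bonded to C8 and O1. The ring oxygen O1 therefore links C2 and C6 on one side, and the methylene carbon C8 links them on the other. C8 carries two hydrogens and no other group. C6 is the lactone carbonyl carbon, with an unlabelled oxygen double-bonded to it outside the ring. C2 carries no hydrogen. Beyond its two ring bonds, it has a double bond out of the ring to an unlabelled alkene carbon with one hydrogen. That alkene carbon bears a methylene group, and the methylene group bears a trimethylsilyl group.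

Note how the bonds pair up in the ring: C8-C2 and C6-O1 lie opposite each other, and the remaining two ring bonds, C8-C6 and O1-C2, lie opposite each other as well.

The ring is gone in the products, and two molecules stand in its place. C8-C6 rises to a double bond, and O1-C2 rises to a double bond. O1 leaves with C2, in the ketene that keeps the trimethylsilylmethyl group on its alkene carbon. The old carbonyl oxygen leaves with C6, in the unsubstituted ketene, where C8 still has its two hydrogens.

Both barriers are electronic energies in the gas phase, counted from the reactant at its lowest located minimum, on geometries from B3LYP-D3(BJ)/def2-SVP. This step's barrier reads 48.8 kcal/mol at B3LYP-D3(BJ)/def2-SVP and 51.4 kcal/mol at ωB97M-V/def2-TZVP, a move by +2.6 kcal/mol. Over 55 steps of the class, computed alike, that change has a median of +2.0 kcal/mol; its middle eight tenths run from +0.8 kcal/mol to +3.6 kcal/mol: this step lies inside that span. What to allow for on a next step of this class computed alike: 1.6 kcal/mol around the barrier at B3LYP-D3(BJ)/def2-SVP with the class's median added, as in eight of ten or more of these steps. This step's own sum, 50.8 kcal/mol, misses its barrier at ωB97M-V/def2-TZVP by 0.6 kcal/mol: within the allowance; taken as it is, the barrier at B3LYP-D3(BJ)/def2-SVP misses that at ωB97M-V/def2-TZVP by 2.6 kcal/mol; this step is itself among the 55 steps counted.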